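What barrier, what lengths of the two forming bonds and what position of the transition state along the path belong to the step `C=C[C:4](C(=O)OC)=[N+:6]=[N-:3].C[C:5]#[C:8]C(F)(F)F>>C=C[C@@:4]1(C(=O)OC)[N:6]=[N:3][C:8](C(F)(F)F)=[C:5]1C`?

The forecaster thought that the ester and vinyl groups on C4 would spread out the negative character of the diazo carbon, and that C4 would still be the more nucleophilic end of the dipole. The forecaster reasoned that the trifluoromethyl group would withdraw strongly from C8, and that this would make the methyl-bearing carbon C5 the electrophilic site. The diazo carbon should therefore attack C5 first. The forecaster expected C4-C5 to be clearly the shorter of the two forming bonds at the transition state, with N3-C8 expected to trail it. For the barrier, the forecaster argued that an alkyne would be a poorer dipolarophile than an alkene because its pi bond must bend out of linearity. It reasoned that the conjugation around C4 would also cost some delocalization energy as that carbon pyramidalized. The trifluoromethyl activation and the favourable polarity should pay back part of these costs, the forecaster assumed. From this balance the forecaster inferred a definite height above the prereactive complex. The forecaster judged that a strongly exothermic ring closure would place the transition state before the midpoint of the path, and it concluded that the transition state would be early.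

The step drawn here, read from left to right, is a 1,3-dipolar cycloaddition of a diazo compound to an alkyne.

Partner A is `C=C[C:4](=[N+:6]=[N-:3])C(=O)OC`, which bears N3, C4 and N6, and partner B is `C[C:5]#[C:8]C(F)(F)F`, which bears C5 and C8. In the drawing, C4 of partner A carries a vinyl group and an ester group, and N6 links it to the end nitrogen N3. Partner B is an alkyne whose C5 bears a methyl group and whose C8 bears the trifluoromethyl group. Two bonds form, C4-C5 and N3-C8, and the product has a ring of five atoms: C4, N6, N3, C8 and C5. C4-N6 drops to a single bond, and C5-C8 is drawn triple in partner B and double in the product. C4 keeps its vinyl and ester groups and ends with four neighbours, none of them hydrogen.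

The path has a single stage. In the transition state on it, the ester carbonyl group is s-trans to the C4-N6 double bond, and the reacting atoms form a ring of five atoms. The saddle point has a single imaginary frequency of 405i cm-1. Both forming bonds take part in the motion across it: C4-C5 makes up 54% of the stretching of the two forming bonds in the imaginary mode, and N3-C8 makes up 46% of the stretching of the two forming bonds in the imaginary mode.

Now the geometry of that point. The optimised structure has C4-C5 at 2.32 Å at the transition state. The forecast of 2.25 Å for C4-C5 came out 0.07 Å too short, which counts as a hit. The nitrogen end of the dipole comes next, with N3-C8 at 2.12 Å. The forecast of 2.55 Å for N3-C8 came out 0.43 Å too long. The guess that C4-C5 would be clearly the shorter forming bond does not hold: N3-C8 is the shorter. The product end of the path then has C4-C5 at 1.52 Å at the product end of the path and N3-C8 at 1.43 Å.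

How far have the bonds come? By bond order is meant the Wiberg bond order in the IAO basis, by charge the IAO charge, at B3LYP-D3(BJ)/def2-SVP. The two new contacts have a bond order of 0.27 for C4-C5 at the transition state and a bond order of 0.32 for N3-C8. The bonds inherited from the partners stand at a bond order of 1.20 for C4-N6, a bond order of 2.41 for C5-C8 and a bond order of 2.29 for N6-N3. Measured along the path, C4-C5 has covered 28% of the way to its product bond order, and N3-C8 has covered 30% of the way to its product bond order. On average the two forming bonds stand at 29% of their change in bond order. The blind forecast that the transition state would be early holds: the transition state is early.

Charge also moves between the two molecules: partner A has given up 0.08 e of charge at the transition state, and partner B has taken up 0.08 e of charge at the transition state. The frontier orbitals offer two possible pairings, and the gap from the HOMO of partner A to the LUMO of partner B at B3LYP-D3(BJ)/def2-SVP, 6.2 eV, and the gap from the HOMO of partner B to the LUMO of partner A at B3LYP-D3(BJ)/def2-SVP, 6.1 eV, are about the same.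

The energies remain. Unless something else is named, barriers are counted from the complex of the two partners and given in electronic energy, in the gas phase, at ωB97M-V/def2-TZVP//B3LYP-D3(BJ)/def2-SVP. The cost of reaching the saddle point can be split into distortion and interaction: the 20.6 kcal/mol of electronic energy to distort partner A, the 12.8 kcal/mol of electronic energy to distort partner B and the electronic interaction energy of -19.8 kcal/mol between them add up to the barrier of 13.6 kcal/mol in electronic energy above the separated molecules at B3LYP-D3(BJ)/def2-SVP in the gas phase. For the whole step, the computed value is a -37.0 kcal/mol reaction energy between the minima at the two ends of the path, in electronic energy at ωB97M-V/def2-TZVP//B3LYP-D3(BJ)/def2-SVP in the gas phase. The height asked for in the question comes from the calculation as a 25.0 kcal/mol barrier above the complex of the two partners, in electronic energy at ωB97M-V/def2-TZVP//B3LYP-D3(BJ)/def2-SVP in the gas phase. The blind forecast of 20.5 kcal/mol for the barrier in electronic energy above the complex of the two partners at ωB97M-V/def2-TZVP//B3LYP-D3(BJ)/def2-SVP in the gas phase came out 4.5 kcal/mol too low.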